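The forecaster could see two drawings and a list of bonds, and no number from any calculation. The starting material is `[H]/N=[C:9](\[N:8](C)C)[CH2:3][C:7]#C`, an amidine whose central carbon C9 carries the dimethylamino nitrogen N8 and the methylene carbon C3. C3 in turn is joined to the alkyne carbon C7. The products are `N=[C:9]=[CH2:3]` and `C#[C:7][N:8](C)C`. Reading one side against the other, N8-C7 forms, C3-C7 breaks and N8-C9 breaks, and C3-C9 rises to a double bond. The dimethylamino group therefore moves from the amidine carbon to the alkyne, and the molecule splits into two fragments. The reacting atoms N8, C9, C3 and C7 make up a ring of four atoms at the transition state.

From this alone the forecaster reasoned toward a barrier. It reasoned that a tight four-centre exchange of bonds would be costly. The forecaster thought that the nitrogen could act as a nucleophile toward C7 while the amidine pushes electrons toward C3, and that this would take something off the cost. The forecaster argued that the alkyne should be a poor partner for the nitrogen inside so small a ring, so that the new bond to nitrogen would still have to be long at the saddle point. The forecaster judged both fragments to be high in energy against the amidine, and it reasoned that the transition state should therefore look like the products. On the same grounds the propargylic bond was expected to be stretched a good way toward breaking.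

Now to the optimised saddle point, taking the geometry bond by bond. The new bond to nitrogen is found as N8-C7 at 1.45 Å at the transition state, to be set beside N8-C7 at 1.34 Å at the product end of the path. The blind forecast of 1.90 Å for N8-C7 at the transition state came out 0.45 Å too long. The propargylic bond starts as C3-C7 at 1.46 Å at the reactant end of the path, and the saddle point has C3-C7 at 2.21 Å at the transition state. For this distance, the forecast of 2.10 Å for C3-C7 came out 0.11 Å too short, which counts as a hit. The third bond, the one that ties the nitrogen to the amidine carbon, goes from N8-C9 at 1.39 Å at the reactant end of the path to N8-C9 at 1.66 Å at the transition state.

Lengths tell only part of how far each bond has come, and bond orders tell the rest. A word on definitions: charges are IAO charges and bond orders are Wiberg bond orders in the IAO basis, at B3LYP-D3(BJ)/def2-SVP. On that scale N8-C7 stands at 78% of its change in bond order at the transition state, and C3-C7 stands at 72% of its change in bond order. For the old bond to nitrogen, N8-C9 stands at 42% of its change in bond order. The bond between C3 and C9 appears as C3-C9 with a bond order of 1.31. Across the set, the three forming and breaking bonds have made 64% of their change in bond order on average. As to where that places the saddle point on the way from amidine to fragments, the blind forecast that the transition state would be late holds: the saddle point is late.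

The sequence of events can be followed along the path as well. Along the path N8-C7 changes before C3-C7, and along the path N8-C7 changes before N8-C9. Regarding the overall form, the path runs in two stages through a single transition state, with no minimum between them.

The nitrogen changes hands here, and its charge can be followed. The calculation puts -0.18 e on N8 at the reactant end of the path and 0.01 e on N8 at the transition state. The methylene carbon carries -0.28 e on C3 at the reactant end of the path and -0.48 e on C3 at the transition state.

What remains is the energy. The convention comes before any value: the level is M06-2X/def2-TZVP//B3LYP-D3(BJ)/def2-SVP in the gas phase and the energies are given in electronic energy, unless something else is named; a barrier is counted from the minimum at the reactant end of the path. Between amidine and the two fragments lies a 34.8 kcal/mol reaction energy in electronic energy between the minima at the two ends of the path at M06-2X/def2-TZVP//B3LYP-D3(BJ)/def2-SVP in the gas phase. The climb was evaluated with three functionals. One of them yields a barrier in electronic energy above the minimum at the reactant end of the path at B3LYP-D3(BJ)/def2-SVP in the gas phase that comes to 84.3 kcal/mol. A second yields a barrier in electronic energy above the minimum at the reactant end of the path at ωB97M-V/def2-TZVP//B3LYP-D3(BJ)/def2-SVP in the gas phase that comes to 87.4 kcal/mol. The third, the reference for this account, yields a barrier in electronic energy above the minimum at the reactant end of the path at M06-2X/def2-TZVP//B3LYP-D3(BJ)/def2-SVP in the gas phase that comes to 86.6 kcal/mol. The blind forecast of 60.0 kcal/mol for the barrier in electronic energy above the minimum at the reactant end of the path at M06-2X/def2-TZVP//B3LYP-D3(BJ)/def2-SVP in the gas phase came out 26.6 kcal/mol too low.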